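What changes in the bonds of the step `C=[C:1](C)[NH2:7].C[C:3](N)=[CH2:5]>>C=[C:1](C)[CH2:5][C:3](C)(N)[NH2:7]`, and what margin does its barrier carry for a further step of the same sort? Each reactant's central carbon bears an amino group and a methyl group: C1 holds the nitrogen N7 and stands in a double bond to an unlabelled methylene end, and C3 holds an unlabelled amino nitrogen and stands in a double bond to the methylene carbon C5. The two reactants are one molecule drawn twice, `C=C(C)N`, a propene with an amino group on its central carbon, and the labels tell the two copies apart. Sorted by what happens to the bonds, this step stands with steps that start from two molecules, from a public data set, recomputed at one level, in which likewise a carbon-carbon bond forms, a carbon-nitrogen bond forms, a carbon-nitrogen bond breaks and a carbon-carbon double bond becomes a single bond. Membership goes by the changing bonds and by which of them share an atom, not by what else the molecules bear; the largest member has 10 non-hydrogen atoms. In this step the methylene carbon C5 of one molecule meets C1 of the other, and C1-C5 forms. C3-N7 forms and C1-N7 breaks, which places the nitrogen N7 on C3. C3-C5 drops to a single bond. At the saddle point C1, C5, C3 and N7 are the four atoms of a ring. The product `C=[C:1](C)[CH2:5][C:3](C)(N)[NH2:7]` holds C5 as a methylene link between C1 and C3; C3 now bears two amino groups beside its methyl group, and C1 carries C5 where N7 stood. Measured from the separated molecules, the two barriers share one level, B3LYP-D3(BJ)/def2-SVP, which also gave geometries and harmonic frequencies; each gas counts as ideal, 1 atm, 298.15 K; in this class two molecules meet at the saddle point. From electronic to Gibbs free energy a barrier adds three changes: zero-point energy, thermal enthalpy, and entropy times minus the temperature. This step's barrier is 58.2 kcal/mol in electronic energy and 71.5 kcal/mol in free energy: a correction of +13.3 kcal/mol. By itself the entropy term is +13.8 kcal/mol: two molecules that moved freely are one unit at the saddle point, and that motion is now vibration. 210 of this class's steps give a median correction of +14.1 kcal/mol; their middle four fifths span +12.6 kcal/mol to +15.5 kcal/mol; the step told here lies inside that range. The rule to carry over: electronic barrier plus 14.1 kcal/mol gives the barrier in free energy, within 1.5 kcal/mol for at least four in five counted steps. The rule's answer for this step is 72.3 kcal/mol, the calculated barrier 71.5 kcal/mol; they part by 0.8 kcal/mol: inside the margin.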